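How high is the barrier for the step `C1COC(/[C:6](=[CH:4]\COC[CH:1]=[CH2:9])[CH:8]=[CH2:7])O1>>C1COC([C:6]2=[CH:8][CH2:7][CH2:9][C@H:1]3COC[C@H:4]32)O1`, and how far does that number differ from one setting to another?

Start with the groups on the atoms that react. C6 carries a dioxolane, a five-membered ring with two oxygens, attached through the carbon that stands between those oxygens. None of the bonds of that ring changes in this step. C6 is also bonded to C4 and to C8. C4 is joined to C6 by a double bond and bears one hydrogen and a methylene group. C8 is joined to C7 by a double bond, and C7 is a terminal methylene end. The four carbons C4, C6, C8 and C7 therefore make up a diene.

From the methylene group on C4 the chain runs through an ether oxygen and another methylene group to C1. C1 is joined by a double bond to C9, a second terminal methylene end. One molecule thus holds both halves of a ring closure: the diene and an alkene, linked by a tether of three atoms.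

Now count the rings in `[CH:8]1=[C:6](C2OCCO2)[C@@H:4]2COC[C@@H:1]2[CH2:9][CH2:7]1`. C4-C1 is a new bond, and with the tether it closes a five-membered ring holding the oxygen. C7-C9 is the other new bond, and it closes a six-membered ring of carbons: C4, C6, C8, C7, C9 and C1. The two rings share C4-C1. The open chain has three double bonds between carbons, and the product has one, at C6-C8, with the dioxolane still on C6.

What remains is the cost of reaching the saddle point between the open chain and these fused rings.

Energies are electronic, at B3LYP-D3(BJ)/def2-SVP; the barrier is counted from the minimum at the reactant end of the path; each number in a solvent rests on single points at the gas-phase geometries and is set against the gas phase; 0.5 kcal/mol or less counts as about the same. For this ring closure the calculation finds a barrier of 15.2 kcal/mol in the gas phase. In the conductor-like model acetonitrile raises the barrier by 0.2 kcal/mol and toluene raises it by 0.1 kcal/mol: both count as about the same as in the gas phase. In SMD acetonitrile lowers the barrier by 0.2 kcal/mol and toluene lowers it by 0.1 kcal/mol: both count as about the same as in the gas phase. For each solvent the two continuum models, the conductor-like one and SMD, give barriers within 0.5 kcal/mol of each other. By charge is meant the IAO charge. The labelled atoms are the six carbons of the new carbon ring as drawn, C1, C4, C6, C7, C8 and C9: at them C4-C1 forms, C7-C9 forms, C6-C8 rises to a double bond, C4-C6 drops to a single bond, C8-C7 drops to a single bond and C1-C9 drops to a single bond. Signs aside, the labelled atoms bear about as much charge at the transition state as at the reactant end of the path. Of every 100 steps computed alike whose labelled atoms bear about as much charge, signs aside, at the transition state, acetonitrile in the conductor-like model lowers the barrier in 46, leaves it about the same in 36 and raises it in 18: this step is one of the 36 with about the same barrier; in SMD acetonitrile leaves this step's barrier about the same.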